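`O/[C:5](=[CH:3]/N[CH:8]=[CH2:1])[NH2:6]`

A: Start with the bonds. C1-H6 forms and C3-C8 forms, while N6-H6 breaks. The reactant is `O/[C:5](=[CH:3]/N[CH:8]=[CH2:1])[NH2:6]`, and the product is `[H]/[N:6]=[C:5](\O)[CH:3]1N[CH:8]1[CH3:1]`.

B: Then H6 travels from the amino nitrogen N6 to the terminal methylene carbon C1, which turns into a methyl group. What happens to the bonds in between?

A: As drawn, C5-N6 rises to a double bond. C5-C3 drops to a single bond, and C8-C1 drops to a single bond as well. C3 and C8 are both already joined to the unlabelled nitrogen, so the new carbon-carbon link closes a three-membered ring in the product.

B: And at the saddle point, which atoms take part?

A: C1, H6, N6, C5, C3 and C8. The reacting atoms form a ring of six atoms at the saddle point.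

B: Where were the structures optimised?

A: The saddle point and the minima on both sides were optimised at B3LYP-D3(BJ)/def2-SVP in the gas phase. Every other level is a single point on those geometries.

B: Then my questions are these. How high is the climb? How much does the number move when the level changes? What does the dispersion term contribute? Give me the convention before any energy.

A: Here it is: barriers are counted from the minimum at the reactant end of the path; unless something else is named they are given in electronic energy, in the gas phase, at B3LYP-D3(BJ)/def2-SVP.

B: Shifts ahead of absolute values, please. Begin with the dispersion term.

A: The calculation finds that at B3LYP-D3(BJ)/def2-SVP, in electronic energy, the D3(BJ) dispersion term moves the barrier, counted from the minimum at the reactant end of the path, by 0.7 kcal/mol, which counts as about the same.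

B: And the change of both density functional and basis set?

A: By the single points, going from B3LYP-D3(BJ)/def2-SVP to M06-2X/def2-TZVP//B3LYP-D3(BJ)/def2-SVP, in electronic energy in the gas phase, raises the barrier, counted from the minimum at the reactant end of the path, by 2.7 kcal/mol.

B: Now the barriers themselves, level by level.

A: In the computed energies, on the geometries optimised at B3LYP-D3(BJ)/def2-SVP, the saddle point's and those of the minima on both sides, the barrier in electronic energy above the minimum at the reactant end of the path in the gas phase comes to 36.3 kcal/mol at B3LYP-D3(BJ)/def2-SVP, 37.0 kcal/mol at B3LYP/def2-SVP and 39.0 kcal/mol at M06-2X/def2-TZVP.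

B: What about the two ends of the path against each other? Take the level of the geometries as the starting point.

A: There the step has a reaction energy in electronic energy between the minima at the two ends of the path at B3LYP-D3(BJ)/def2-SVP in the gas phase that comes to 0.1 kcal/mol.

B: With the dispersion term left out?

A: The single points yield a reaction energy in electronic energy between the minima at the two ends of the path at B3LYP/def2-SVP//B3LYP-D3(BJ)/def2-SVP in the gas phase that comes to 0.3 kcal/mol.

B: And the remaining level?

A: For that one the result is a reaction energy in electronic energy between the minima at the two ends of the path at M06-2X/def2-TZVP//B3LYP-D3(BJ)/def2-SVP in the gas phase that comes to -3.8 kcal/mol.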